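Which bonds have to be made and broken in `CCC[C:5]1=[CH:8][S:3][C:4](C)(C)[CH:9]=[CH:7]1>>CCC/[C:5]([CH:8]=[S:3])=[CH:7]/[CH:9]=[C:4](C)C`, and between which labelled atoms? The step drawn here, read from left to right, is a six-electron ring opening of a 2H-thiopyran, in which the bond from sulfur to the saturated ring carbon breaks, to an open-chain thiocarbonyl compound with a cis middle double bond. What do you have on the left? You have a ring of six atoms, one sulfur and five carbons, with two double bonds. By label, S3 is bonded to C8 and C4, and from C4 the ring runs through C9, C7 and C5 back to C8. What do you have on the right? You have an open chain in the order S3, C8, C5, C7, C9, C4, with three double bonds. Now take the bonds one by one. S3-C4 breaks, and you will find no new bond between atoms that were apart on the left. What about the bonds that stay? S3-C8 rises to a double bond. C4-C9 rises to a double bond, and so does C7-C5. C9-C7 drops to a single bond, and so does C5-C8. What sits at the reacting atoms? C4 carries two methyl groups and C5 carries a propyl chain, while C7, C8 and C9 each carry one hydrogen. The geometries come from B3LYP-D3(BJ)/def2-SVP and stay the same at both levels; a reaction energy is the difference between the reactant and the product, each at its lowest located minimum; all energies are electronic energies in the gas phase. This step's reaction energy is 15.6 kcal/mol at M06-2X/def2-TZVP and 17.7 kcal/mol at ωB97M-V/def2-TZVP; the shift is +2.1 kcal/mol. Within the class, over 290 counted steps, the median shift is +1.4 kcal/mol, with eight of ten between +0.8 kcal/mol and +1.7 kcal/mol; among those counted, this step lies over that span. Given a further step of the class, the estimate of the reaction energy at ωB97M-V/def2-TZVP is the value at M06-2X/def2-TZVP plus 1.4 kcal/mol, allowing 0.6 kcal/mol, that span's farthest reach from its median; the margin tells how well the one level can stand in for the other in this class, not how accurate either is. This step by the rule: 15.6 kcal/mol plus 1.4 kcal/mol comes to 17.0 kcal/mol; the calculation at ωB97M-V/def2-TZVP has 17.7 kcal/mol; the difference, 0.7 kcal/mol, is outside the margin.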